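In `c1(cccc(Cl)c1)N([C@@H](C(C)C)C(N1CCCCN1C#N)=O)[C:7](=[O:8])[O:3][C:6](C)(C)[CH3:2]>>N(c1cccc(Cl)c1)([C:7]([OH:8])=[O:3])[C@@H](C(C)C)C(=O)N1CCCCN1C#N.C[C:6](=[CH2:2])C`, O8-H2 has to form, while O3-C6 and C2-H2 have to break. Read left to right, the step is a loss of isobutene from a tert-butyl carbamate. The drawing puts the reacting atoms in one chain: H2 is bonded to C2, C2 to C6, C6 to O3, O3 to C7, and C7 carries O8 as its carbonyl oxygen. Besides C2, the carbon C6 bears two methyl groups. C7 is bonded to a nitrogen that also carries a chlorophenyl ring and a stereocentre with an isopropyl group. The carbonyl group on that stereocentre is attached to a six-membered ring holding two adjacent nitrogens, one of which bears the cyano group. Comparing the two sides of the drawing, C7-O8 becomes a single bond, C7-O3 becomes double and C6-C2 turns into a double bond. H2 is bonded to C2 in the reactant and to O8 in the product.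

What, then, does the saddle point look like? How far from C2 and from O8 does H2 stand there, and how long is O3-C6? Do the two carbon-oxygen bonds at C7 resemble those of the reactant or those of the product?

The computed reactant has an O3-C6 separation of 1.46 Å at the path's reactant end and C2-H2 measuring 1.09 Å at the reactant end of the path. The saddle point has an O8-H2 length of 1.39 Å and O3-C6 at 2.17 Å and C2-H2 at 1.26 Å. The product has an O8-H2 distance of 0.98 Å in the path's last minimum.

Distances alone leave the last question open, and bond orders address it. In this account GFN2-xTB gave the Wiberg bond orders. The saddle point shows O8-H2 with a bond order of 0.29 at the saddle, O3-C6 with a bond order of 0.21 and C2-H2 with a bond order of 0.54. The two carbon-oxygen bonds at C7 appear as C7-O8 with a bond order of 1.35 and C7-O3 with a bond order of 1.44. Between the two carbons of the departing isobutene, the same structure has C6-C2 with a bond order of 1.36.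

How high is the barrier to reach this structure, and where does the step finish?

OrbMol v2 (a neural network potential) yielded both energies and geometries. The potential approximates ωB97M-V with def2-TZVPD. Electronic energies were corrected by a small network taught on like steps at the potential's target DFT level. Values are gas-phase electronic energy, measured from the starting minimum. For this step the computation gives a 41.5 kcal/mol barrier. The drawn products come with a 12.5 kcal/mol reaction energy, from start to end of the path, where the products remain together as one complex. One initial conformer lies behind the barrier. The electronic energies include no zero-point energy, while a hydrogen moves in this step.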